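The diene `[CH2:8]=[CH:6]/[CH:2]=[CH:1]/[N+](=O)[O-]` bears a nitro group on its end carbon C1 and ends in a bare methylene at C8. Its partner in one member is `[CH2:5]=[CH:3]C(=O)NC`, with a methylcarbamoyl group on C3; in the other member it is `[CH2:5]=[CH:3]C=O`, with a formyl group on the same atom. C5, the other alkene carbon, is a methylene end in both partners. Everything else is identical, and the one change sits directly on an atom that gains a bond. C1-C3 forms and C8-C5 forms, so a six-membered carbon ring closes and the nitro group and the varied group end up on adjacent carbons. C6-C2 rises to a double bond, while C2-C1, C8-C6 and C5-C3 each drop to a single bond.

From the structures alone, the forecaster reasoned that the nitro group would leave the diene electron-poor and that the partner would have to supply much of the donor character. The formyl group would then be expected to drain electron density from C3 and C5 and to make its alkene a poorer donor. The forecaster thought that the nitrogen lone pair of the methylcarbamoyl group would feed into the carbonyl and raise the partner's occupied orbitals. That partner should therefore overlap better with the low-lying empty orbital of the diene. The forecaster also argued that the nitrogen-bound hydrogen could ease a repulsion between carbonyl and nitro oxygens, and that the formyl group would offer no such relief. The forecaster concluded that the methylcarbamoyl member would have the lower barrier, and it guessed a figure for the gap.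

The level is ωB97M-V/def2-TZVP//B3LYP-D3(BJ)/def2-SVP in the gas phase and the energies are given in electronic energy, unless something else is named; a barrier is counted from the separated molecules. First the direction of the effect. The blind forecast that the methylcarbamoyl member would have the lower barrier holds: the barrier in electronic energy above the separated molecules at ωB97M-V/def2-TZVP//B3LYP-D3(BJ)/def2-SVP in the gas phase for the methylcarbamoyl member, 13.1 kcal/mol, is lower than that for the formyl member, 16.0 kcal/mol. In the calculation, the barrier in electronic energy above the separated molecules at ωB97M-V/def2-TZVP//B3LYP-D3(BJ)/def2-SVP in the gas phase of the methylcarbamoyl member lies 2.9 kcal/mol below that of the formyl member. The blind forecast of 1.5 kcal/mol for the gap by which the methylcarbamoyl member would lie below the other, both barriers taken in electronic energy above the separated molecules at ωB97M-V/def2-TZVP//B3LYP-D3(BJ)/def2-SVP in the gas phase, came out 1.4 kcal/mol too small, which counts as a hit.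

For the progress of the bonds at the transition states, the bond orders are of Wiberg's kind, in the IAO basis, at B3LYP-D3(BJ)/def2-SVP. In the optimised structures, the transition state is early in both members. The varied group stands on C3. The next bond to ask about is C1-C3. C1-C3 at the transition state of the methylcarbamoyl member, 2.43 Å, is shorter than that bond at the transition state of the formyl member, 2.52 Å. The other forming bond is C8-C5, between the two methylene ends. In the methylcarbamoyl member, C8-C5 at the transition state of the methylcarbamoyl member, 2.10 Å, is shorter than C1-C3, 2.43 Å. In the formyl member, C1-C3 at the transition state of the formyl member, 2.52 Å, is longer than C8-C5, 2.07 Å, and at the transition state of the formyl member, C1-C3 is less advanced than C8-C5. The two members are about the same in the C8-C5 distance and the mean share of their change in bond order that the two forming bonds have made, all at the transition state. How evenly the two forming bonds change is a matter of the synchronicity: the synchronicity at the transition state of the methylcarbamoyl member, 0.74, is larger than that at the transition state of the formyl member, 0.63. The step ends at the ring product, where the reaction energy in electronic energy between the separate, relaxed molecules of the two sides at ωB97M-V/def2-TZVP//B3LYP-D3(BJ)/def2-SVP in the gas phase for the methylcarbamoyl member, -48.2 kcal/mol, is lower than that for the formyl member, -45.4 kcal/mol.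

How does the barrier go with the C1-C3 distance at the transition state? In this pair the lower barrier in electronic energy above the separated molecules at ωB97M-V/def2-TZVP//B3LYP-D3(BJ)/def2-SVP in the gas phase goes with the shorter C1-C3 distance at the transition state.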